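`c1ccc(O[C:9]([S:2][CH2:5][CH:7]=[CH2:3])=[CH2:6])cc1`

Six atoms carry all the change in this step: S2, C5, C7, C3, C6 and C9, and at the saddle point they close into a six-membered ring, which the calculation finds in a boat shape. The starting material is `c1ccc(O[C:9]([S:2][CH2:5][CH:7]=[CH2:3])=[CH2:6])cc1`. Its C9 holds three things: the phenoxy oxygen, the sulfur S2 and a terminal methylene, C6. S2 in turn carries an allyl group, C5 attached to the sulfur, then C7, then the terminal C3.

Reading round that chain, the two loose ends are C6 and C3, both terminal alkene carbons. C6-C3 forms as the new carbon-carbon bond. S2-C5 breaks, which frees the allyl group from the sulfur. The other four bonds shift to suit. C9-S2 rises to a double bond, and C6-C9 drops to a single bond. In the allyl part, C5-C7 rises to a double bond and C7-C3 drops to a single bond. The result is `c1ccc(O[C:9](=[S:2])[CH2:6][CH2:3][CH:7]=[CH2:5])cc1`, a thiocarbonyl compound still bearing the phenoxy group on C9, with a butenyl chain where the methylene was. The phenyl ring and its oxygen stay as they are throughout.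

The saddle point and the minima on both sides were optimised at B3LYP-D3(BJ)/def2-SVP, and every other level is a single point on those geometries. Two questions are open for anyone who wants to quote a number for this rearrangement. How high is the barrier at the geometry's own level? What does each of the other levels make of the same saddle point?

A word on conventions comes before any energy: unless something else is named, an energy here is an electronic energy at B3LYP-D3(BJ)/def2-SVP in the gas phase, and a barrier is counted from the reactant at its lowest located minimum. For the climb to the boat-shaped ring, on the geometries optimised at B3LYP-D3(BJ)/def2-SVP, the saddle point's and those of the minima on both sides, the barrier in electronic energy above the reactant at its lowest located minimum in the gas phase comes to 20.9 kcal/mol at B3LYP-D3(BJ)/def2-SVP, 22.3 kcal/mol at B3LYP/6-31G(d), 26.1 kcal/mol at M06-2X/6-31G(d), 27.4 kcal/mol at M06-2X/def2-TZVP and 23.2 kcal/mol at PBE0-D3(BJ)/def2-SVP.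

The energy of the whole step is a separate matter. The optimisation level yields a -15.7 kcal/mol reaction energy in electronic energy between the separate, relaxed molecules of the two sides at B3LYP-D3(BJ)/def2-SVP in the gas phase. Next in the series stands a -16.6 kcal/mol reaction energy in electronic energy between the separate, relaxed molecules of the two sides at B3LYP/6-31G(d)//B3LYP-D3(BJ)/def2-SVP in the gas phase. Then come a -15.9 kcal/mol reaction energy in electronic energy between the separate, relaxed molecules of the two sides at M06-2X/6-31G(d)//B3LYP-D3(BJ)/def2-SVP in the gas phase and a -12.6 kcal/mol reaction energy in electronic energy between the separate, relaxed molecules of the two sides at M06-2X/def2-TZVP//B3LYP-D3(BJ)/def2-SVP in the gas phase. The remaining value is a -16.4 kcal/mol reaction energy in electronic energy between the separate, relaxed molecules of the two sides at PBE0-D3(BJ)/def2-SVP//B3LYP-D3(BJ)/def2-SVP in the gas phase.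

Now the barrier shifts, in the same order of levels. Set against B3LYP-D3(BJ)/def2-SVP, B3LYP/6-31G(d)//B3LYP-D3(BJ)/def2-SVP raises the barrier, counted from the reactant at its lowest located minimum, by 1.4 kcal/mol, both in electronic energy in the gas phase. Set against B3LYP-D3(BJ)/def2-SVP, M06-2X/6-31G(d)//B3LYP-D3(BJ)/def2-SVP raises the barrier, counted from the reactant at its lowest located minimum, by 5.2 kcal/mol, both in electronic energy in the gas phase. Set against B3LYP-D3(BJ)/def2-SVP, M06-2X/def2-TZVP//B3LYP-D3(BJ)/def2-SVP raises the barrier, counted from the reactant at its lowest located minimum, by 6.5 kcal/mol, both in electronic energy in the gas phase. Set against B3LYP-D3(BJ)/def2-SVP, PBE0-D3(BJ)/def2-SVP//B3LYP-D3(BJ)/def2-SVP raises the barrier, counted from the reactant at its lowest located minimum, by 2.3 kcal/mol, both in electronic energy in the gas phase.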